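Which bonds have to be made here, and which only lose order? The reaction as drawn is `COC(OC)/[CH:2]=[S+:1]/[O-:5].C[C:7]#[C:3]Br>>COC(OC)[C@@H:2]1[S:1][O:5][C:7](C)=[C:3]1Br`. Two bonds are new: C2-C3 and O5-C7. C2-S1 drops to a single bond, and C3-C7 drops to a double bond. Read the left side atom by atom: C2 carries the dimethoxymethyl group and is doubly bonded to S1, S1 carries the positive charge, and O5 on S1 carries the negative one. On the alkyne, C3 holds the bromine and C7 the methyl group. At the saddle point the reacting atoms form a ring of five atoms. The step drawn here, read from left to right, is a 1,3-dipolar cycloaddition of a sulfine (a thiocarbonyl oxide) to an alkyne.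

Before any barrier is trusted, what has to be known is where the structures come from. The saddle point and the minima on both sides were optimised at B3LYP-D3(BJ)/def2-SVP, and every other level named below is a single point on those geometries. Two questions are open. How high is the barrier at the geometry's own level? And how far does that number differ from level to level? For each level, two numbers have to be asked for: the barrier and the reaction energy.

The level is B3LYP-D3(BJ)/def2-SVP in the gas phase and the energies are given in electronic energy, unless something else is named; a barrier is counted from the separated molecules. The calculation finds a barrier in electronic energy above the separated molecules at B3LYP-D3(BJ)/def2-SVP in the gas phase that comes to 9.0 kcal/mol. Beside it stands a reaction energy of -73.6 kcal/mol in electronic energy between the separate, relaxed molecules of the two sides at B3LYP-D3(BJ)/def2-SVP in the gas phase.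

Can that barrier be taken at face value from one level alone? On those geometries the calculation also brings a barrier in electronic energy above the separated molecules at B3LYP/def2-SVP//B3LYP-D3(BJ)/def2-SVP in the gas phase that comes to 18.6 kcal/mol. Set against B3LYP-D3(BJ)/def2-SVP, B3LYP/def2-SVP//B3LYP-D3(BJ)/def2-SVP raises the barrier, counted from the separated molecules, by 9.6 kcal/mol, both in electronic energy in the gas phase. For the reaction there is a reaction energy of -63.9 kcal/mol in electronic energy between the separate, relaxed molecules of the two sides at B3LYP/def2-SVP//B3LYP-D3(BJ)/def2-SVP in the gas phase.

Now another basis set: what comes out there? On the same geometries there is a barrier in electronic energy above the separated molecules at B3LYP-D3(BJ)/6-31G(d)//B3LYP-D3(BJ)/def2-SVP in the gas phase that comes to 8.6 kcal/mol. Set against B3LYP-D3(BJ)/def2-SVP, B3LYP-D3(BJ)/6-31G(d)//B3LYP-D3(BJ)/def2-SVP moves the barrier, counted from the separated molecules, by 0.3 kcal/mol, which counts as about the same, both in electronic energy in the gas phase. The reaction comes with a reaction energy of -72.6 kcal/mol in electronic energy between the separate, relaxed molecules of the two sides at B3LYP-D3(BJ)/6-31G(d)//B3LYP-D3(BJ)/def2-SVP in the gas phase.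

Two levels remain, each with a functional and a basis set of its own. What does the first of them give for this saddle point? On those geometries it carries a barrier in electronic energy above the separated molecules at M06-2X/def2-TZVP//B3LYP-D3(BJ)/def2-SVP in the gas phase that comes to 20.9 kcal/mol. Set against B3LYP-D3(BJ)/def2-SVP, M06-2X/def2-TZVP//B3LYP-D3(BJ)/def2-SVP raises the barrier, counted from the separated molecules, by 11.9 kcal/mol, both in electronic energy in the gas phase. On the reaction side stands a reaction energy of -59.9 kcal/mol in electronic energy between the separate, relaxed molecules of the two sides at M06-2X/def2-TZVP//B3LYP-D3(BJ)/def2-SVP in the gas phase.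

And what of the last one to ask? On the same geometries it brings a barrier in electronic energy above the separated molecules at PBE0-D3(BJ)/def2-TZVP//B3LYP-D3(BJ)/def2-SVP in the gas phase that comes to 17.7 kcal/mol. Set against B3LYP-D3(BJ)/def2-SVP, PBE0-D3(BJ)/def2-TZVP//B3LYP-D3(BJ)/def2-SVP raises the barrier, counted from the separated molecules, by 8.8 kcal/mol, both in electronic energy in the gas phase. The reaction, for its part, comes with a reaction energy of -61.7 kcal/mol in electronic energy between the separate, relaxed molecules of the two sides at PBE0-D3(BJ)/def2-TZVP//B3LYP-D3(BJ)/def2-SVP in the gas phase.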